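Question: for the step `CO[C:8](=[O:9])[N-:2][N+:6]#[C:4]COC(C)=O>>CO[c:8]1[o:9][c:4](COC(C)=O)[n:6][n:2]1`, what does the barrier amount to, and which numbers can stand for it?

Answer: One bond has to be made, C4-O9, and none has to be broken outright. As drawn, C8-O9 drops to a single bond in the same step, N2-C8 rises to a double bond, and C4-N6 passes from a triple to a double bond. In the reactant, N2 bears a formal negative charge and N6 a formal positive one, and the product carries neither. The product holds a five-membered ring. As drawn, from left to right, this step is a ring closure of an N-acyl nitrile imine to a 1,3,4-oxadiazole. The ring closes through the carbonyl oxygen of the alkoxycarbonyl group on nitrogen, not through that group's alkoxy oxygen.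

How high does the path climb between these two structures? What becomes of that number when the kind of energy, the level or the medium is exchanged? The setting, unless another is named: electronic energy, ωB97M-V/def2-TZVP//B3LYP-D3(BJ)/def2-SVP, the gas phase, with a barrier measured from the reactant at its lowest located minimum. On that footing, the step has a barrier that comes to 8.5 kcal/mol above the reactant at its lowest located minimum, in electronic energy at ωB97M-V/def2-TZVP//B3LYP-D3(BJ)/def2-SVP in the gas phase.

The kinds of energy come next. With zero-point energy included, the step has a barrier that comes to 8.2 kcal/mol above the reactant at its lowest located minimum, in electronic energy with zero-point energy at ωB97M-V/def2-TZVP//B3LYP-D3(BJ)/def2-SVP in the gas phase. As a shift, the barrier, counted from the reactant at its lowest located minimum, moves by 0.3 kcal/mol when electronic energy with zero-point energy takes the place of electronic energy at B3LYP-D3(BJ)/def2-SVP in the gas phase: the two values count as about the same. In enthalpy, the step shows a barrier that comes to 7.5 kcal/mol above the reactant at its lowest located minimum, in enthalpy at ωB97M-V/def2-TZVP//B3LYP-D3(BJ)/def2-SVP in the gas phase. Harmonic free energy brings a barrier that comes to 9.9 kcal/mol above the reactant at its lowest located minimum, in free energy (harmonic, 1 atm) at ωB97M-V/def2-TZVP//B3LYP-D3(BJ)/def2-SVP in the gas phase. As a shift, the barrier, counted from the reactant at its lowest located minimum, rises by 1.4 kcal/mol when free energy (harmonic, 1 atm) takes the place of electronic energy at B3LYP-D3(BJ)/def2-SVP in the gas phase.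

The treatment of low modes after Grimme places the entropy of each vibration between that of a harmonic oscillator and that of a free rotor, closer to the rotor the softer the vibration, while zero-point energy and enthalpy stay harmonic. With this treatment, the step has a barrier that comes to 9.3 kcal/mol above the reactant at its lowest located minimum, in free energy (low modes after Grimme, 1 atm) at ωB97M-V/def2-TZVP//B3LYP-D3(BJ)/def2-SVP in the gas phase. As a shift, the barrier, counted from the reactant at its lowest located minimum, moves by 0.8 kcal/mol when free energy (low modes after Grimme, 1 atm) takes the place of electronic energy at B3LYP-D3(BJ)/def2-SVP in the gas phase: the two values count as about the same. At the other standard state, the harmonic treatment gives a barrier that comes to 9.9 kcal/mol above the reactant at its lowest located minimum, in free energy (harmonic, 1 M) at ωB97M-V/def2-TZVP//B3LYP-D3(BJ)/def2-SVP in the gas phase. At that same standard state, the low-mode treatment gives a barrier that comes to 9.3 kcal/mol above the reactant at its lowest located minimum, in free energy (low modes after Grimme, 1 M) at ωB97M-V/def2-TZVP//B3LYP-D3(BJ)/def2-SVP in the gas phase.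

Now the level of theory, on unchanged geometries. Keeping the structures of the saddle point and of the minima on both sides as B3LYP-D3(BJ)/def2-SVP gave them, the barrier in electronic energy above the reactant at its lowest located minimum in the gas phase is 10.6 kcal/mol at B3LYP-D3(BJ)/def2-SVP, 11.2 kcal/mol at M06-2X/6-31G(d), 10.4 kcal/mol at ωB97X-D/6-311+G(d,p) and 8.5 kcal/mol at ωB97M-V/def2-TZVP. Taken one at a time, in electronic energy in the gas phase, the change from B3LYP-D3(BJ)/def2-SVP to M06-2X/6-31G(d)//B3LYP-D3(BJ)/def2-SVP moves the barrier, counted from the reactant at its lowest located minimum, by 0.6 kcal/mol: the two values count as about the same. Likewise, in electronic energy in the gas phase, the change from B3LYP-D3(BJ)/def2-SVP to ωB97X-D/6-311+G(d,p)//B3LYP-D3(BJ)/def2-SVP moves the barrier, counted from the reactant at its lowest located minimum, by 0.2 kcal/mol: the two values count as about the same.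

The medium comes last. For a continuum of the first solvent, at B3LYP-D3(BJ)/def2-SVP, in electronic energy, a conductor-like polarizable continuum model of toluene in place of the gas phase moves the barrier, counted from the reactant at its lowest located minimum, by 0.7 kcal/mol: the two values count as about the same. With a second solvent, at B3LYP-D3(BJ)/def2-SVP, in electronic energy, a conductor-like polarizable continuum model of acetonitrile in place of the gas phase raises the barrier, counted from the reactant at its lowest located minimum, by 1.3 kcal/mol. With a different model of that solvent, at B3LYP-D3(BJ)/def2-SVP, in electronic energy, the SMD (solvation model based on density) continuum model of acetonitrile in place of the gas phase raises the barrier, counted from the reactant at its lowest located minimum, by 1.3 kcal/mol.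

The step closes with a -24.3 kcal/mol reaction energy between the minima at the two ends of the path, in electronic energy at B3LYP-D3(BJ)/def2-SVP in the gas phase. The step shows a -32.8 kcal/mol reaction energy between the minima at the two ends of the path, in electronic energy at ωB97M-V/def2-TZVP//B3LYP-D3(BJ)/def2-SVP in the gas phase.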